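`C[Si-:6](C)[S@H+:7]CCc1ccc(Br)cc1`

Si6 carries two methyl groups and a formal negative charge, and it is bonded to S7, which carries H7, a formal positive charge and an ethylene chain. The other carbon of that chain is attached to a benzene ring, with bromine at the para position of the ring. The reaction as drawn is `C[Si-:6](C)[S@H+:7]CCc1ccc(Br)cc1>>C[SiH:6](C)[S:7]CCc1ccc(Br)cc1`. The step drawn here, read from left to right, is a shift of a hydrogen from sulfur to silicon in the Lewis adduct of a silylene with a single thiol molecule, the second half of the insertion into the S-H bond, computed in the gas phase. Si6 and S7 each have three bonds in the reactant, and their opposite formal charges stand on neighbouring atoms, so the molecule is neutral overall. H7 is the one hydrogen on either reacting atom, and silicon starts with none. Two bonds change as drawn, and both end at H7: S7-H7 breaks and Si6-H7 forms. The two atoms that exchange this hydrogen are already bonded to each other, so no second molecule enters the drawn step. What is new in the product, `C[SiH:6](C)[S:7]CCc1ccc(Br)cc1`, is the Si6-H7 bond: silicon now bears four bonds, sulfur bears two, and neither atom carries a formal charge. Measured from the reactant at its lowest located minimum, the two barriers share one level, B3LYP-D3(BJ)/def2-SVP, which also gave geometries and harmonic frequencies; the gas counts as ideal, 1 atm, 298.15 K; in this class one molecule passes through the saddle point. Three terms lead from the electronic barrier to the free energy of activation: zero-point energy, thermal enthalpy, and minus the temperature times the entropy, each as a change. The correction of -1.8 kcal/mol carries this step's electronic barrier, 9.2 kcal/mol, to the barrier in free energy, 7.4 kcal/mol. 141 steps of the class are counted: their median correction is -2.2 kcal/mol, and four of five run from -2.8 kcal/mol to -1.7 kcal/mol; this step's correction lies inside that range. The class's lesson for a further step: electronic barrier less 2.2 kcal/mol for the barrier in free energy; a margin of 0.6 kcal/mol covered at least four in five counted steps. Tried on this step: 9.2 kcal/mol with 2.2 kcal/mol taken off comes to 7.0 kcal/mol; the calculation gives 7.4 kcal/mol: 0.4 kcal/mol off, inside the margin.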